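`C[n:1]1[n:7][n:2][c:4](-c2ccccc2C(F)F)[n:3]1`

Look at what sits on the ring before anything else. A methyl group stands on N1, and C4 carries a benzene ring with a difluoromethyl group on the neighbouring ring position. N3 lies between N1 and C4, and N7 and N2 complete the ring. Here is the step as drawn: `C[n:1]1[n:7][n:2][c:4](-c2ccccc2C(F)F)[n:3]1>>C[N-:1][N+:3]#[C:4]c1ccccc1C(F)F.[N:7]#[N:2]`. As drawn, from left to right, this step is a loss of dinitrogen from a 2,5-disubstituted tetrazole to a nitrile imine. Which bonds change, then? C4-N2 breaks and N1-N7 breaks, and N7 and N2 leave as dinitrogen. On the right you can read a triple bond from N3 to C4, a positive charge on N3 and a negative charge on N1.

What should you make of that with no computer at hand? The forecaster reasoned that giving up the ring would cost a great deal before dinitrogen paid anything back. It expected the aryl group on C4 to help by spreading the developing charge. The forecaster thought the difluoromethyl group would be too far from the reacting atoms to matter beyond a small inductive pull. The forecaster reasoned that N1-N7 would be the weaker of the two breaking bonds. C4-N2 should be reinforced by conjugation with the aryl group, so N1-N7 should lengthen first. The forecaster expected an uphill step and concluded that the transition state would be central. The forecaster pictured a single motion with one transition state and no intermediate.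

Now walk the path with me. Unless something else is named, an energy here is an electronic energy at B3LYP-D3(BJ)/def2-SVP in the gas phase, and a barrier is counted from the minimum at the reactant end of the path. The bond orders are of Wiberg's kind, in the IAO basis. Start with C4-N2 and N1-N7: 3% into the stretch of the path in which the bonds change, the electronic energy at B3LYP-D3(BJ)/def2-SVP in the gas phase stands at 10.1 kcal/mol above the minimum at the reactant end of the path; C4-N2 is 1.38 Å long (bond order 1.26), N1-N7 is 1.46 Å long (1.15). Where does the transition state lie? The transition state lies at 55% of the stretch of the path in which the bonds change. How far have the two breaking bonds come by that point? The blind forecast that the transition state would be central does not hold: the two breaking bonds have made 68% of their change in bond order at the transition state, on average: by that measure (under 40% early, over 60% late) it is late; where it lies on the way, in per cent of the stretch, is another measure. Do they change together or one after the other? The blind forecast that N1-N7 would change before C4-N2 along the path stays open: the calculation does not settle it. How high is the climb? The calculation finds a barrier in electronic energy above the minimum at the reactant end of the path at ωB97M-V/def2-TZVP//B3LYP-D3(BJ)/def2-SVP in the gas phase that comes to 50.0 kcal/mol. Beside it stands a barrier in electronic energy above the minimum at the reactant end of the path at B3LYP-D3(BJ)/def2-SVP in the gas phase that comes to 41.4 kcal/mol. The blind forecast of 42.0 kcal/mol for the barrier in electronic energy above the minimum at the reactant end of the path at B3LYP-D3(BJ)/def2-SVP in the gas phase lies 0.6 kcal/mol over the calculated value and counts as a hit. On the shape of the path, the blind forecast that the path would run in one stage holds: the path runs in one stage. Now return to C4-N2 and N1-N7: 100% into the stretch of the path in which the bonds change, the electronic energy at B3LYP-D3(BJ)/def2-SVP in the gas phase stands at 27.6 kcal/mol above the minimum at the reactant end of the path; C4-N2 is 2.44 Å long (bond order 0.07), N1-N7 is 2.56 Å long (0.07). At 100% of that stretch the path is not yet at its end: the energy there lies 7.5 kcal/mol above the minimum at the product end of the path. The calculation gives a reaction energy of 20.1 kcal/mol in electronic energy between the minima at the two ends of the path at B3LYP-D3(BJ)/def2-SVP in the gas phase.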